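Start with what the forecaster could see, and what it could not. It had the structures, the bonds that change, the level of theory and the medium in front of it, and you have the same drawing now: `C[C:9]1(C)[S:8][CH:2]=[CH:5][CH:7]=[C:4]1C(F)(F)F>>C[C:9](C)=[C:4](C(F)(F)F)/[CH:7]=[CH:5]\[CH:2]=[S:8]`. It had no energy, no length and no bond order from the calculation.

Read the drawing with me. The left-hand molecule holds a six-membered ring with one sulfur atom in it. Walk round that ring and you meet S8, C2, C5, C7, C4 and C9. C9 is the saturated ring carbon and carries two methyl groups, and its neighbour C4 carries the trifluoromethyl group. What has to happen to the bonds? S8-C9 breaks. In the drawn product, S8-C2, C9-C4 and C7-C5 are double bonds, while C4-C7 and C5-C2 are single bonds.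

As drawn, from left to right, this step is a six-electron ring opening of a 2H-thiopyran, in which the bond from sulfur to the saturated ring carbon breaks, to an open-chain thiocarbonyl compound with a cis middle double bond.

What would you guess from this drawing alone? Three questions should be open: how high the barrier would be, how long S8-C9 would be at the transition state, and where on the path that transition state would sit. The forecaster began with the product. It reasoned that the carbon-sulfur double bond of the open form would be a weak pi bond. It expected the open thiocarbonyl compound to lie above the ring in free energy. The forecaster concluded that a transition state on such a climb should resemble the product, and that it would therefore be late. It reasoned that S8-C9 would then be stretched well beyond a normal single bond. For the barrier, the forecaster weighed the intrinsic cost of the ring opening and the lost carbon-sulfur sigma bond. It judged that these costs would be repaid only in part.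

Now turn to the calculation. What stands at the top of the path? You find a structure with a single imaginary frequency of 184i cm-1. How long is the breaking bond there? The computed path runs from S8-C9 measuring 1.87 Å at the reactant end of the path to S8-C9 measuring 2.72 Å at the transition state. The forecast of 2.35 Å for S8-C9 is 0.37 Å shorter than the calculated value.

Distance is one measure, and electrons give you another. Two definitions come in here: bond orders are Wiberg bond orders in the IAO basis and charges are IAO charges, at B3LYP-D3(BJ)/def2-SVP. What happens at the two ends of the breaking bond? On sulfur, the path goes from S8 with a charge of 0.19 e at the reactant end of the path to S8 with a charge of -0.05 e at the transition state. Its partner across the bond goes from C9 with a charge of -0.01 e at the reactant end of the path to C9 with a charge of 0.14 e at the transition state.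

How far have the bonds themselves come? Take the breaking bond, which shows an S8-C9 bond order of 0.23. S8-C9 has covered 79% of the way to its product bond order. Now look at three further bonds, which show an S8-C2 bond order of 1.62, a C9-C4 bond order of 1.47 and a C7-C5 bond order of 1.51. The remaining pair shows a C4-C7 bond order of 1.27 and a C5-C2 bond order of 1.31. As for the place of the saddle point along the path, the blind forecast that the transition state would be late holds: the transition state is late.

Next come the energies and the convention behind them: energies are given in free energy (low modes after Grimme, 1 M) at ωB97M-V/def2-TZVP//B3LYP-D3(BJ)/def2-SVP in the gas phase, unless something else is named, and a barrier is counted from the minimum at the reactant end of the path. Where does the open compound stand against the ring? The step as drawn carries a reaction energy of 23.8 kcal/mol in free energy (low modes after Grimme, 1 M) between the minima at the two ends of the path at ωB97M-V/def2-TZVP//B3LYP-D3(BJ)/def2-SVP in the gas phase. And how high is the climb to get there? For this step the calculation gives a barrier in free energy (low modes after Grimme, 1 M) above the minimum at the reactant end of the path at ωB97M-V/def2-TZVP//B3LYP-D3(BJ)/def2-SVP in the gas phase that comes to 29.9 kcal/mol. The blind forecast of 30.0 kcal/mol for the barrier in free energy (low modes after Grimme, 1 M) above the minimum at the reactant end of the path at ωB97M-V/def2-TZVP//B3LYP-D3(BJ)/def2-SVP in the gas phase lies 0.1 kcal/mol over the calculated value and counts as a hit.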